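Both reactants are cyclopentadienes with a trimethylsilyl group on the saturated ring carbon: the acetyl member is `CC(=O)[C:6]1=[CH:8][CH:5]=[CH:9][C@H:7]1[Si:2](C)(C)C` and the 2-furyl member is `C[Si:2](C)(C)[C@@H:7]1[CH:9]=[CH:5][CH:8]=[C:6]1c1ccco1`. In each, the silicon atom Si2 sits on C7, which also carries a hydrogen. The neighbouring ring carbon C6 belongs to the diene and bears the group that varies.

The reaction moves the silyl group from C7 to C6, here for the acetyl member: `CC(=O)[C:6]1=[CH:8][CH:5]=[CH:9][C@H:7]1[Si:2](C)(C)C>>CC(=O)[C@:6]1([Si:2](C)(C)C)[CH:8]=[CH:5][CH:9]=[CH:7]1`. Si2-C6 forms and Si2-C7 breaks. C7-C9 rises to a double bond, C8-C5 rises to a double bond, and C6-C8 and C5-C9 each drop to a single bond. The varied group stands directly on an atom that gains a bond, and in the product it shares C6 with the silicon.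

What would that group do to the barrier? The forecaster pictured silicon bridging C6 and C7 with partial positive charge and the ring carrying partial negative charge. It reasoned that a group on C6 able to accept electron density should stabilise that arrangement. The forecaster expected the acetyl group to do this through its carbonyl. The forecaster judged the 2-furyl group a mild donor that would give no such help. It assumed that the other effects would largely cancel between the members. The forecaster concluded that the acetyl member would have the lower barrier and guessed how wide the gap would be.

Barriers are counted from the reactant at its lowest located minimum; unless something else is named they are given in electronic energy, in the gas phase, at ωB97M-V/def2-TZVP//B3LYP-D3(BJ)/def2-SVP. On the order of the two members, the blind forecast that the acetyl member would have the lower barrier holds: the barrier in electronic energy above the reactant at its lowest located minimum at ωB97M-V/def2-TZVP//B3LYP-D3(BJ)/def2-SVP in the gas phase for the acetyl member, 13.2 kcal/mol, is lower than that for the 2-furyl member, 15.4 kcal/mol. The blind forecast of 2.5 kcal/mol for the gap by which the acetyl member would lie below the other, both barriers taken in electronic energy above the reactant at its lowest located minimum at ωB97M-V/def2-TZVP//B3LYP-D3(BJ)/def2-SVP in the gas phase, came out 0.3 kcal/mol too large, which counts as a hit.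

Across the pair, the barrier in electronic energy above the reactant at its lowest located minimum at ωB97M-V/def2-TZVP//B3LYP-D3(BJ)/def2-SVP in the gas phase of the acetyl member lies 2.2 kcal/mol below that of the 2-furyl member.

What does each member's transition state show? The charges are IAO charges and the bond orders are of Wiberg's kind, in the IAO basis, at B3LYP-D3(BJ)/def2-SVP. Si2-C6 forms on the carbon that carries the varied group, and Si2-C7 breaks on the ring carbon beside it. For these two bonds and for the atoms Si2 and C7, the two members are about the same in the mean share of their change in bond order that the two forming and breaking bonds have made, the charge on Si2, the charge on C7 and the synchronicity, all at the transition state. As to the position along the step, the transition state is central in both members. At C6, the atom that bears the varied group, the charge on C6 at the transition state of the 2-furyl member, -0.11 e, is more positive than that at the transition state of the acetyl member, -0.15 e.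

Where does each step end? Each product holds the silyl group and the varied group on one saturated ring carbon, C6. The reaction energy in electronic energy between the separate, relaxed molecules of the two sides at ωB97M-V/def2-TZVP//B3LYP-D3(BJ)/def2-SVP in the gas phase for the acetyl member, 3.2 kcal/mol, is lower than that for the 2-furyl member, 5.3 kcal/mol.

One question remains: how do the two barriers stand at the level of the geometries? The barrier in electronic energy above the reactant at its lowest located minimum at B3LYP-D3(BJ)/def2-SVP in the gas phase for the 2-furyl member, 17.4 kcal/mol, is higher than that for the acetyl member, 15.6 kcal/mol.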